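You start with what sits on the reacting atoms, so take the step as drawn: `CC(=O)Oc1cc[n:9]cc1.[CH2:5]1[O:7][O:8]1>>CC(=O)Oc1cc[n+:9]([O-:7])cc1.[CH2:5]=[O:8]`. The step drawn here, read from left to right, is an oxidation of a pyridine at nitrogen to its N-oxide by a dioxirane. What do you see at the nitrogen? N9 is a member of a six-membered ring, bonded to two ring carbons, and each of those carbons carries one hydrogen. N9 itself bears no hydrogen and no substituent. The ester group lies across the ring from N9, joined through its single-bonded oxygen to the ring carbon opposite the nitrogen, with a methyl group on its carbonyl carbon. And the other molecule? It is a three-membered ring of C5, O7 and O8, in which the two oxygens are bonded to each other and C5 carries two hydrogens. Which bonds change? N9-O7 forms, O7-O8 breaks and O7-C5 breaks, which takes O7 out of the three-membered ring and hands it to the nitrogen. O8-C5 rises to a double bond. What is new in the products? N9 now bears O7 and a formal positive charge, O7 bears a formal negative charge, and C5 is a carbonyl carbon with O8 as its oxygen. Both barriers are electronic energies in the gas phase, counted from the separated molecules, on geometries from B3LYP-D3(BJ)/def2-SVP. From M06-2X/def2-TZVP to ωB97M-V/def2-TZVP this step's barrier goes from 24.2 kcal/mol to 20.7 kcal/mol: by -3.5 kcal/mol. The median move among 33 steps of its class computed alike is -3.4 kcal/mol; between -3.6 kcal/mol and -3.2 kcal/mol fall eight of ten moves: this step lies inside that span. On a next step computed alike the M06-2X/def2-TZVP barrier and the class's median together estimate the barrier that ωB97M-V/def2-TZVP would give, allowance 0.2 kcal/mol: in the class itself that held for eight of ten or more of the steps. This step's own barriers, 24.2 kcal/mol at M06-2X/def2-TZVP and 20.7 kcal/mol at ωB97M-V/def2-TZVP, differ by 3.5 kcal/mol; the sum with the median is 20.8 kcal/mol, 0.1 kcal/mol the distance left: within the allowance. This step is not among the 33 steps counted.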